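`[H]/N=[CH:2]\[CH:5]=O.C[CH:9]=[CH2:4]`

Four atoms make the ring in which everything changes: C2, C5, C4 and C9. I start there. The saddle point has these reacting atoms in a ring of four.

I draw the two molecules. One is `[H]/N=[CH:2]\[CH:5]=O`, an imine carbon C2 joined directly to an aldehyde carbon C5. The other is `C[CH:9]=[CH2:4]`, propene, with the methyl group on C9 and the methylene end at C4. The product is `[H]/N=[CH:2]\[C@H:9](C)[CH2:4][CH:5]=O`.

Now I read the bonds. C9-C2 forms. C4-C5 forms. C5-C2 breaks. C9-C4 drops to a single bond. The alkene carbons end up between the imine carbon and the aldehyde carbon. C9 carries the methyl group and becomes a stereocentre. I commit to that reading and move on.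

What does this cost? I need a convention for the energies. Here the level is B3LYP-D3(BJ)/def2-SVP in the gas phase and the energies are given in electronic energy, unless something else is named; a barrier is counted from the separated molecules.

How high is the saddle point at the geometry's own level? The calculation finds a barrier of 48.6 kcal/mol in electronic energy above the separated molecules at B3LYP-D3(BJ)/def2-SVP in the gas phase.

All structures stay as that level optimised them. Every other level is a single point on them. How far does the number differ from level to level?

I take the nearest name, the one lacking the dispersion term. That single point yields a barrier of 54.3 kcal/mol in electronic energy above the separated molecules at B3LYP/def2-SVP//B3LYP-D3(BJ)/def2-SVP in the gas phase. As for the term itself, at B3LYP-D3(BJ)/def2-SVP, in electronic energy, the D3(BJ) dispersion term lowers the barrier, counted from the separated molecules, by 5.7 kcal/mol.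

Next name. I get a barrier of 49.9 kcal/mol in electronic energy above the separated molecules at M06-2X/def2-TZVP//B3LYP-D3(BJ)/def2-SVP in the gas phase. In the computed shift, set against B3LYP-D3(BJ)/def2-SVP, M06-2X/def2-TZVP//B3LYP-D3(BJ)/def2-SVP raises the barrier, counted from the separated molecules, by 1.3 kcal/mol, both in electronic energy in the gas phase.

One name remains. It comes out as a barrier of 51.4 kcal/mol in electronic energy above the separated molecules at ωB97M-V/def2-TZVP//B3LYP-D3(BJ)/def2-SVP in the gas phase. For the shift, set against B3LYP-D3(BJ)/def2-SVP, ωB97M-V/def2-TZVP//B3LYP-D3(BJ)/def2-SVP raises the barrier, counted from the separated molecules, by 2.7 kcal/mol, both in electronic energy in the gas phase.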